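In the diene `[CH2:7]=[CH:6]/[CH:4]=[CH:3]/c1cccs1` the carbon C3 carries a thiophene ring, attached through the ring carbon next to sulfur, while the other end of the four-carbon chain, C7, is an unsubstituted methylene end. Between them stand C4 and C6, each with one hydrogen. The partner `C[N:8]=[O:5]` holds a nitrogen-oxygen double bond, N8-O5, with a methyl group on N8 and nothing further on O5. The product `C[N:8]1[O:5][CH2:7][CH:6]=[CH:4][C@@H:3]1c1cccs1` is a six-membered ring that contains N8 and O5 side by side. Reading the two sides against each other gives the bond changes. C3-N8 forms and C7-O5 forms, so the nitrogen ends up next to the carbon that bears the thiophene ring and the oxygen next to the methylene carbon. C4-C6 rises to a double bond. C3-C4 drops to a single bond, C6-C7 drops to a single bond, and N8-O5 drops to a single bond. At the transition state the reacting atoms form a ring of six atoms, and its shape is exo. How high does this saddle point lie, and does the answer stay the same when the same geometries are evaluated with other methods? A convention comes before any value: energies are given in electronic energy at ωB97M-V/def2-TZVP//B3LYP-D3(BJ)/def2-SVP in the gas phase, unless something else is named, and a barrier is counted from the separated molecules. On that footing the calculation finds a 22.2 kcal/mol barrier in electronic energy above the separated molecules at ωB97M-V/def2-TZVP//B3LYP-D3(BJ)/def2-SVP in the gas phase. This is one value among several for the same saddle point: with the saddle point and the minima on both sides kept as optimised at B3LYP-D3(BJ)/def2-SVP, the barrier in electronic energy above the separated molecules in the gas phase comes to 13.9 kcal/mol at B3LYP-D3(BJ)/def2-SVP, 17.8 kcal/mol at B3LYP-D3(BJ)/def2-TZVP, 22.4 kcal/mol at M06-2X/def2-TZVP, 13.1 kcal/mol at PBE0-D3(BJ)/def2-SVP and 22.2 kcal/mol at ωB97M-V/def2-TZVP. Each of the other methods can then be set against the one that supplied the geometry. For the same functional with another basis set, going from B3LYP-D3(BJ)/def2-SVP to B3LYP-D3(BJ)/def2-TZVP//B3LYP-D3(BJ)/def2-SVP, in electronic energy in the gas phase, raises the barrier, counted from the separated molecules, by 3.9 kcal/mol. With a change of functional as well, going from B3LYP-D3(BJ)/def2-SVP to M06-2X/def2-TZVP//B3LYP-D3(BJ)/def2-SVP, in electronic energy in the gas phase, raises the barrier, counted from the separated molecules, by 8.5 kcal/mol. Finally, going from B3LYP-D3(BJ)/def2-SVP to PBE0-D3(BJ)/def2-SVP//B3LYP-D3(BJ)/def2-SVP, in electronic energy in the gas phase, moves the barrier, counted from the separated molecules, by 0.8 kcal/mol, which counts as about the same.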